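`Fc1ccc([C:8]#[N+:1][CH2-:7])cc1.FC(F)C[C:3]#[CH:9]`

The bonds to be made and broken among the labelled atoms C8, N1, C7, C3 and C9 are read from the drawn reaction `Fc1ccc([C:8]#[N+:1][CH2-:7])cc1.FC(F)C[C:3]#[CH:9]>>Fc1ccc([C:8]2=[N:1][CH2:7][C:3](CC(F)F)=[CH:9]2)cc1`. The step drawn here, read from left to right, is a 1,3-dipolar cycloaddition of a nitrile ylide to an alkyne. The nitrile ylide `[CH2-:7][N+:1]#[C:8]c1ccc(F)cc1` has a chain of three atoms, C8, N1 and C7. C8 bears a para-fluorophenyl ring and is joined by a triple bond to N1, which carries a formal positive charge. N1 is singly bonded to C7, a methylene carbon with two hydrogens and a formal negative charge. The alkyne `[CH:9]#[C:3]CC(F)F` is terminal: C9 bears one hydrogen, and C3 bears a methylene group that leads on to a carbon with two fluorines and one hydrogen. C9 and C3 are joined by a triple bond. Two bonds form, C8-C9 and C7-C3, and no bond breaks. The aryl-bearing C8 is joined to the terminal C9, and the methylene end C7 to the substituted C3. The product `Fc1ccc([C:8]2=[N:1][CH2:7][C:3](CC(F)F)=[CH:9]2)cc1` holds a new five-membered ring of C8, N1, C7, C3 and C9. In it C9-C3 is a double bond, the link between C8 and N1 is a carbon-nitrogen double bond, and the formal charges are gone. C8 bears the aryl group, C7 two hydrogens, C3 the difluoroethyl side chain and C9 its hydrogen. The geometries come from B3LYP-D3(BJ)/def2-SVP; the barriers, electronic energies in the gas phase, count from the separated molecules. At B3LYP/def2-SVP this step's barrier is 11.0 kcal/mol, at B3LYP-D3(BJ)/def2-SVP 5.5 kcal/mol: a move by -5.5 kcal/mol. Of its class 143 steps are computed alike: for them that move has a median of -6.3 kcal/mol, and eight of ten lie between -9.1 kcal/mol and -5.2 kcal/mol: this step lies inside that span. What carries over to a next step computed alike is the barrier at B3LYP/def2-SVP plus the class's median, with an allowance of 2.8 kcal/mol, as an estimate of the barrier at B3LYP-D3(BJ)/def2-SVP: the sum lay that near in eight of ten or more of the steps counted. 5.5 kcal/mol is this step's miss with nothing added, 0.8 kcal/mol its miss with the median added (11.0 kcal/mol gives 4.7 kcal/mol, against 5.5 kcal/mol at B3LYP-D3(BJ)/def2-SVP); the second is within the allowance. The 143 steps counted do not include this step.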